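`O[C:8]1=[N+:1]=[C-:9][CH2:3][NH:4]1`

Student: When this five-membered ring opens, where along the way does the C3-N4 bond let go, and how high is the top of the path?

Let us begin at the reactant end, with every bond still as drawn. The reactant is `O[C:8]1=[N+:1]=[C-:9][CH2:3][NH:4]1`. It is a ring of five atoms: C8, N1, C9, C3 and N4. C8 carries a hydroxyl group and is bonded to both nitrogens, N1 and N4. N1 bears a formal positive charge and its neighbour C9 a formal negative one. C3 is a methylene carbon, placed between C9 and N4, and N4 carries one hydrogen.

Now the other end. The product is `[H]/[N:4]=[C:8](\O)[N:1]=[C:9]=[CH2:3]`, an open chain. Reading the two drawings side by side, C3-N4 breaks, and this is the only bond that is lost; nothing new forms. The remaining bookkeeping is a shift of bond orders around what used to be the ring. C3-C9 rises to a double bond. C8-N4 rises to a double bond as well, leaving N4 as an imine nitrogen that keeps its hydrogen. C8-N1 drops to a single bond. The hydroxyl group stays on C8 throughout. At the saddle point the reacting atoms form a ring of five atoms, the very atoms named above.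

That leaves open questions. Where on the path does the transition state lie? How long is C3-N4 there, and what bond order remains in it? Do the bonds change in one go or in separate stages? How high is the barrier? And what remains of C3-N4 at the end of the stretch?

Two conventions are needed for the walk. For energies, what follows is electronic energy at B3LYP-D3(BJ)/def2-SVP in the gas phase wherever nothing else is named, with each barrier counted from the minimum at the reactant end of the path. For bonding, by bond order is meant the Wiberg bond order in the IAO basis, by charge the IAO charge.

Start with the shape of the path, for which the calculation finds that along the path the bonds change in one stage. The bond to watch is then the breaking one, and C3-N4 reaches half of its change at 38% of the stretch of the path in which the bonds change.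

Next, look for the top. In the computed path the transition state lies at 39% of that stretch, and judged by how far the bond changes have come, the transition state is central. Look at the gap between the methylene carbon and the nitrogen at that place: at 39% of the stretch of the path in which the bonds change the electronic energy at B3LYP-D3(BJ)/def2-SVP in the gas phase is 12.6 kcal/mol above the minimum at the reactant end of the path, with C3-N4 at 1.93 Å (bond order 0.46).

This gives the height you asked about. The ring opening has a barrier in electronic energy above the minimum at the reactant end of the path at B3LYP-D3(BJ)/def2-SVP in the gas phase that comes to 12.6 kcal/mol. A single-point energy on the same geometries gives a barrier in electronic energy above the minimum at the reactant end of the path at ωB97M-V/def2-TZVP//B3LYP-D3(BJ)/def2-SVP in the gas phase that comes to 16.4 kcal/mol.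

Beyond the top, keep your eye on the same pair of atoms and ask what still links them when the bond changes are all but over, and where the energy stands against the starting ring. Close to the product end, at 97% of the stretch of the path in which the bonds change the electronic energy at B3LYP-D3(BJ)/def2-SVP in the gas phase is 1.1 kcal/mol below the minimum at the reactant end of the path, with C3-N4 at 2.48 Å (bond order 0.06).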